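The forecaster could see the drawn structures, the bonds that change, the level and the medium; it could see no number of the calculation. The reaction as drawn is `C[C:6](N)=[O:3].C[CH:2](C)[C:7](=O)O>>C[C:6](N)([O:3][C:7](=O)O)[CH:2](C)C`. Partner A is `C[CH:2](C)[C:7](=O)O`, which bears C2 and C7, and partner B is `C[C:6](N)=[O:3]`, which bears O3 and C6. C2 carries two methyl groups and is joined to C7, the carboxyl carbon. C6 carries a methyl group and an amino group and is doubly bonded to O3. In the product, C2-C6 and C7-O3 are new bonds, C2-C7 is lost and C6-O3 drops to a single bond.

How hard should this step be? The forecaster reasoned that the bond to be broken was a plain carbon-carbon single bond with no good leaving group. The forecaster pictured the isopropyl group travelling across a ring of four atoms: C2, C7, O3 and C6. It expected poor overlap for a carbon bonded partly to two centres at once. It expected the carbonyl groups on C6 and C7 to lose double-bond character with nothing to make up for it. The forecaster judged the amino group on C6 to make that carbon a poor electrophile.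

Where on the path should the transition state lie? The forecaster expected the product to lie uphill of the complex of the two partners. It concluded that the step should have a late transition state, with the carbon-carbon bond largely broken and the new carbon-oxygen bond substantially formed. The forecaster guessed a value for the barrier and values for C2-C7 and C7-O3 at the transition state.

What does the ring of four atoms look like in the calculation? The optimised transition state has a single imaginary frequency of 658i cm-1. Of the stretching of the three forming and breaking bonds in the imaginary mode, C2-C7 makes up 53%. For the bond that breaks, the calculation has C2-C7 at 1.52 Å at the reactant end of the path and C2-C7 at 2.07 Å at the transition state. The forecast of 2.10 Å for C2-C7 is 0.03 Å longer than the calculated value and counts as a hit. The new carbon-oxygen bond comes with C7-O3 at 1.32 Å at the product end of the path and C7-O3 at 1.47 Å at the transition state. The forecast of 1.80 Å for C7-O3 is 0.33 Å longer than the calculated value. The carbon-carbon bond that forms shows C2-C6 at 2.49 Å, against C2-C6 at 1.56 Å at the product end of the path.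

How high is the climb to this structure? Unless something else is named, an energy here is an electronic energy at ωB97M-V/def2-TZVP on geometries from B3LYP-D3(BJ)/def2-SVP in the gas phase, and a barrier is counted from the complex of the two partners. In the calculation, on the geometries optimised at B3LYP-D3(BJ)/def2-SVP, the saddle point's and those of the minima on both sides, the barrier in electronic energy above the complex of the two partners in the gas phase comes to 89.3 kcal/mol at B3LYP-D3(BJ)/def2-SVP, 90.4 kcal/mol at M06-2X/def2-TZVP and 91.8 kcal/mol at ωB97M-V/def2-TZVP. The blind forecast of 75.0 kcal/mol for the barrier in electronic energy above the complex of the two partners at ωB97M-V/def2-TZVP//B3LYP-D3(BJ)/def2-SVP in the gas phase lies 16.8 kcal/mol under the calculated value. The step as a whole comes with a reaction energy in electronic energy between the minima at the two ends of the path at ωB97M-V/def2-TZVP//B3LYP-D3(BJ)/def2-SVP in the gas phase that comes to 9.4 kcal/mol.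

What is spent on reshaping the two partners? The electronic distortion energy of partner A at B3LYP-D3(BJ)/def2-SVP in the gas phase, 79.8 kcal/mol, is larger than that of partner B, 15.3 kcal/mol. Beside these two costs stands an electronic interaction energy of -14.2 kcal/mol between the two distorted partners at the transition state at B3LYP-D3(BJ)/def2-SVP in the gas phase.

Which way does charge move between the partners? By bond order is meant the Wiberg bond order in the IAO basis, by charge the IAO charge, at B3LYP-D3(BJ)/def2-SVP. The gap from the HOMO of partner A to the LUMO of partner B at B3LYP-D3(BJ)/def2-SVP, 8.4 eV, is larger than the gap from the HOMO of partner B to the LUMO of partner A at B3LYP-D3(BJ)/def2-SVP, 6.9 eV. Partner B has given up 0.33 e of charge at the transition state, and partner A has taken up 0.33 e of charge at the transition state. Among the atoms, the computed structures have O3 with a charge of -0.51 e at the reactant end of the path and O3 with a charge of -0.38 e at the transition state. Alongside these stand C2 with a charge of -0.12 e at the reactant end of the path and C2 with a charge of -0.27 e at the transition state.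

How far have the bonds come at the transition state? The calculation assigns a bond order of 0.74 for C7-O3, a bond order of 0.43 for C2-C7 and a bond order of 0.20 for C2-C6. Alongside them comes a bond order of 1.08 for C6-O3. C7-O3 stands at 67% of its change in bond order, C2-C7 stands at 55% of its change in bond order, and C2-C6 stands at 21% of its change in bond order. Along the path the bonds change in one stage, and along the path C7-O3 changes before C2-C6. On average the three forming and breaking bonds stand at 48% of their change in bond order at the transition state, with a synchronicity of 0.72 at the transition state. The blind forecast that the transition state would be late does not hold: this is a central transition state.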